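`C[N+:5](=[CH2:6])[CH2-:4].CC(C)C[C:3]#[CH:2]`

C6-C2 and C4-C3 are the two bonds that have to form, and the drawing shows no bond breaking outright. The reaction as drawn is `C[N+:5](=[CH2:6])[CH2-:4].CC(C)C[C:3]#[CH:2]>>CC(C)C[C:3]1=[CH:2][CH2:6][N:5](C)[CH2:4]1`. Take nothing from that arrow beyond what it plainly shows: it tells which atoms end up joined and leaves timing and height open.

Check the partners one at a time. In `C[N+:5](=[CH2:6])[CH2-:4]`, N5 carries the positive charge and a methyl group, and it stands between C6 and C4. N5 is double-bonded to C6 and singly bonded to C4, which carries the negative charge. In `CC(C)C[C:3]#[CH:2]`, C2 and C3 share a triple bond. C2 carries a hydrogen, and C3 carries the branched alkyl chain. As drawn, C6 bonds to C2, the carbon with the hydrogen, and C4 bonds to C3, the carbon with the chain.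

The product `CC(C)C[C:3]1=[CH:2][CH2:6][N:5](C)[CH2:4]1` holds a ring of five atoms. Going round it from C3, one meets C2, C6, N5 and C4, then C3 again. C6-N5 drops to a single bond. C2-C3 ends as a double bond.

As drawn, from left to right, this step is a 1,3-dipolar cycloaddition of an azomethine ylide to an alkyne.

Unless something else is named, barriers are counted from the complex of the two partners and given in electronic energy, in the gas phase, at B3LYP-D3(BJ)/def2-SVP. Bond orders are Wiberg bond orders in the IAO basis.

Where on the path does the transition state lie? The transition state comes at 26% of the stretch of the path in which the bonds change. How far apart do C6 and C2, and C4 and C3, stand there? The point at 26% of the stretch of the path in which the bonds change has an electronic energy at B3LYP-D3(BJ)/def2-SVP in the gas phase of 3.1 kcal/mol above the complex of the two partners, with 2.52 Å for C6-C2 (bond order 0.20), 2.52 Å for C4-C3 (0.19). Is either new bond in front at that place? C6-C2 and C4-C3 are about equally far along at the transition state. And how far have the two bonds got in terms of their bond orders? At the transition state the two forming bonds stand, on average, at 18% of their change in bond order; under 40% counts as early and over 60% as late, so it is early; the per cent of the stretch measures something else, the place on the way.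

How high is the barrier? The climb comes out as a 3.1 kcal/mol barrier at B3LYP-D3(BJ)/def2-SVP in the gas phase, in electronic energy, above the complex of the two partners. Beside it stands a 4.3 kcal/mol barrier at ωB97M-V/def2-TZVP//B3LYP-D3(BJ)/def2-SVP in the gas phase, in electronic energy, above the complex of the two partners.

One matching moment proves little, so the sceptic asks about the whole path. Do C6-C2 and C4-C3 change one after the other, or together? Along the path C6-C2 and C4-C3 change together. The path runs in one stage. Where does each of the two bonds reach half of its change? C6-C2 reaches half of its change at 50% of the stretch of the path in which the bonds change, and C4-C3 reaches half of its change at 51% of that stretch.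

What do C6-C2 and C4-C3 look like further along? The point at 73% of the stretch of the path in which the bonds change has an electronic energy at B3LYP-D3(BJ)/def2-SVP in the gas phase of 30.4 kcal/mol below the complex of the two partners, with 1.92 Å for C6-C2 (bond order 0.81), 1.91 Å for C4-C3 (0.79). At 73% of that stretch the path is not yet at its end: the energy there lies 49.2 kcal/mol above the minimum at the product end of the path. The calculation gives a reaction energy of -79.6 kcal/mol at B3LYP-D3(BJ)/def2-SVP in the gas phase, in electronic energy, between the minima at the two ends of the path.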